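`CC[C:9](=[O:1])/[CH:4]=[C:3](/C)[O:8][C:6](=O)c1ccc(F)cc1`

From the drawing: an ethyl group sits on the carbonyl carbon C9, a methyl group sits on C3, C4 between them carries a lone hydrogen, and O8 on C3 carries the para-fluorobenzoyl group through its carbonyl carbon C6: `CC[C:9](=[O:1])/[CH:4]=[C:3](/C)[O:8][C:6](=O)c1ccc(F)cc1>>CC/[C:9]([O:1][C:6](=O)c1ccc(F)cc1)=[CH:4]/[C:3](C)=[O:8]`. As drawn, from left to right, this step is a 1,5-shift of an acyl group between the two oxygens of an enol ester of a 1,3-dicarbonyl compound.

The reactant is one neutral, open-chain molecule, and the reacting chain runs over five atoms: O1, C9, C4, C3, O8. At one end stands the ketone, with O1 doubly bonded to C9, and C9 is joined by a single bond to C4. C4 is doubly bonded to C3, and this double bond is the enol part of the enol ester. As drawn, C9 and O8 stand on the same side of it, with the methyl group on C3 on the opposite side. O8 is singly bonded to C3 and to C6. C6 keeps its own carbonyl oxygen and its para-fluorophenyl ring throughout, and the ethyl and methyl groups stay as they are.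

Six bonds change in this step. The O1-C6 bond forms and the O8-C6 bond breaks. C9-C4 rises to a double bond, and C3-O8 rises to a double bond. O1-C9 drops to a single bond, and C4-C3 drops to a single bond.

New in the product `CC/[C:9](=[CH:4]/[C:3](C)=[O:8])[O:1][C:6](=O)c1ccc(F)cc1`: the para-fluorobenzoyl group on O1, an enol ester at C9, which still bears the ethyl group, and a methyl ketone at C3. As drawn, O1 and C3 stand on the same side of the new double bond.

Barriers from the reactant at its lowest located minimum, in electronic energy, in the gas phase, on geometries optimised at B3LYP-D3(BJ)/def2-SVP. Between B3LYP/def2-SVP and B3LYP-D3(BJ)/def2-SVP this step's barrier moves by -0.3 kcal/mol: from 15.8 kcal/mol to 15.5 kcal/mol. Eight of ten of the 208 steps of its class computed alike show a move between -1.8 kcal/mol and +0.3 kcal/mol, with a median of -0.1 kcal/mol: this step lies inside that span. The class's median move, -0.1 kcal/mol, is small: what counts on a next step of this class computed alike is the allowance: the barrier at B3LYP/def2-SVP with the median added came within 1.7 kcal/mol of the barrier at B3LYP-D3(BJ)/def2-SVP in eight of ten or more of these steps. For this step too the sum came within the allowance: 15.7 kcal/mol, 0.2 kcal/mol from its barrier at B3LYP-D3(BJ)/def2-SVP; taken as it is, the barrier at B3LYP/def2-SVP misses that at B3LYP-D3(BJ)/def2-SVP by 0.3 kcal/mol; this step is one of the 208 steps counted.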